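`O=[C:6]=[CH:3]Cl.C[C:5](F)=[C:7]=O`

Pair to keep in mind: two ketenes closing onto each other, with one group swapped. The first partner is `O=[C:6]=[CH:3]Cl`, the same in both reactions. Its carbonyl carbon is C6, and its other cumulene carbon, C3, bears chlorine and one hydrogen. The second partner has C7 as its carbonyl carbon and C5 as its substituted end. C5 carries a methyl group in both members. Its other group is what varies: fluorine in `C[C:5](F)=[C:7]=O`, a methoxy group in `CO[C:5](C)=[C:7]=O`. Drawn as `C[C@:5]1(F)[C:7](=O)[C@H:3](Cl)[C:6]1=O` or `CO[C@:5]1(C)[C:7](=O)[C@@H:3](Cl)[C:6]1=O`, the product is a four-membered ring with two ketone carbonyls. Two bonds form, C3-C7 and C6-C5, while C3-C6 and C5-C7 each drop to a single bond. The swapped group therefore sits directly on an atom that gets a new bond.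

The forecaster reasoned that the attack of C5 on C6 would set the height of the barrier. It reasoned that chlorine on C3 would make C6 a good acceptor. It thought, probably mistakenly, that the lone pairs of a methoxy group would push electron density onto C5; such donation normally goes to the far carbon of the double bond, here C7. The forecaster judged that the inductive pull of fluorine would largely cancel its lone-pair donation. It judged that conjugation in the starting methoxy ketene would be a secondary cost. It expected the methoxy member to have the lower barrier. It also guessed a size for the gap between the two.

The level is ωB97M-V/def2-TZVP//B3LYP-D3(BJ)/def2-SVP in the gas phase and the energies are given in electronic energy, unless something else is named; a barrier is counted from the separated molecules. The blind forecast that the methoxy member would have the lower barrier does not hold: the barrier in electronic energy above the separated molecules at ωB97M-V/def2-TZVP//B3LYP-D3(BJ)/def2-SVP in the gas phase for the fluoro member, 8.6 kcal/mol, is lower than that for the methoxy member, 10.4 kcal/mol. On the size of the gap, the blind forecast of 3.0 kcal/mol for the gap by which the methoxy member would lie below the other, both barriers taken in electronic energy above the separated molecules at ωB97M-V/def2-TZVP//B3LYP-D3(BJ)/def2-SVP in the gas phase, came out 4.8 kcal/mol too large. Across the pair, the barrier in electronic energy above the separated molecules at ωB97M-V/def2-TZVP//B3LYP-D3(BJ)/def2-SVP in the gas phase of the fluoro member lies 1.8 kcal/mol below that of the methoxy member.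

Now the transition states, one bond at a time. By bond order is meant the Wiberg bond order in the IAO basis, at B3LYP-D3(BJ)/def2-SVP. The varied group stands on C5. The next bond to ask about is C6-C5. C6-C5 at the transition state of the methoxy member, 2.82 Å, is shorter than that bond at the transition state of the fluoro member, 2.92 Å. How far has it come? The share of its change in bond order that C6-C5 has made at the transition state of the methoxy member, 13%, and that at the transition state of the fluoro member, 10%, are about the same.

Then the other new bond, C3-C7. C3-C7 at the transition state of the fluoro member, 1.78 Å, is longer than that bond at the transition state of the methoxy member, 1.69 Å. As for its progress, the share of its change in bond order that C3-C7 has made at the transition state of the methoxy member, 72%, is larger than that at the transition state of the fluoro member, 61%.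

Within each member, the two bonds compare like this: at the transition state of the fluoro member, C6-C5 is less advanced than C3-C7, and at the transition state of the methoxy member, C6-C5 is less advanced than C3-C7. With C3-C7 leading in both, the forecaster's guess that the attack of C5 on C6 would set the barrier is not borne out at this level. Placing each saddle point along its step, the transition state of the fluoro member is early, and the transition state of the methoxy member is central.

Where does the step end? The reaction energy in electronic energy between the separate, relaxed molecules of the two sides at ωB97M-V/def2-TZVP//B3LYP-D3(BJ)/def2-SVP in the gas phase for the methoxy member, -39.6 kcal/mol, and that for the fluoro member, -40.1 kcal/mol, are about the same.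

One more pair of barriers to note down: the barrier in electronic energy above the separated molecules at B3LYP-D3(BJ)/def2-SVP in the gas phase for the fluoro member, 3.2 kcal/mol, is lower than that for the methoxy member, 4.4 kcal/mol.

Does the C6-C5 distance at the transition state go along with the barrier here?

In this pair the lower barrier in electronic energy above the separated molecules at ωB97M-V/def2-TZVP//B3LYP-D3(BJ)/def2-SVP in the gas phase goes with the longer C6-C5 distance at the transition state.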